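Two bonds have to be made in `C/[N+:5]([CH2-:4])=[CH:3]/[C:8](C)=O.C[C:6]#[C:1]C(F)F>>C[N:5]1[CH2:4][C:6](C)=[C:1](C(F)F)[C@@H:3]1[C:8](C)=O`: C3-C1 and C4-C6. No bond is marked to break. I read the atoms one partner at a time. In `[CH2-:4]/[N+:5](C)=[CH:3]\[C:8](C)=O`, N5 bears the positive charge and a methyl group. C4 is the methylene end with the negative charge. C3 is doubly bonded to N5, holds one hydrogen and carries the carbonyl carbon C8. In `C[C:6]#[C:1]C(F)F`, C1 and C6 are the alkyne carbons, and C1-C6 is drawn triple. C1 bears the difluoromethyl group. C6 bears a methyl group. Good, that places each end. C3 meets C1, and C4 meets C6. In the drawn product C1-C6 is double. N5 has three single bonds there and no formal charge. Walking round the new ring in `C[C:8](=O)[C@H:3]1[C:1](C(F)F)=[C:6](C)[CH2:4][N:5]1C`, I meet N5, C4, C6, C1, C3 and then N5 again. The carbonyl group stays outside that ring, on C3. As drawn, from left to right, this step is a 1,3-dipolar cycloaddition of an azomethine ylide to an alkyne.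

Now I fix my terms. Here the level is B3LYP-D3(BJ)/def2-SVP in the gas phase, energies are told in electronic energy and a barrier is measured from the complex of the two partners, save where something else is named. By bond order is meant the Wiberg bond order in the IAO basis. The atoms to watch are C3 with C1 and C4 with C6, and I take them at the reactant side of the stretch. At 2% of the stretch of the path in which the bonds change, the electronic energy at B3LYP-D3(BJ)/def2-SVP in the gas phase is 7.7 kcal/mol above the complex of the two partners, with C3-C1 at 2.79 Å (bond order 0.05), C4-C6 at 2.77 Å (0.06).

Next I want the saddle point itself. Where does the transition state lie? The transition state lies at 30% of the stretch of the path in which the bonds change. How high does it stand above the complex? The calculation puts it at an 11.4 kcal/mol barrier at B3LYP-D3(BJ)/def2-SVP in the gas phase, in electronic energy, above the complex of the two partners. Beside that figure I set a 12.3 kcal/mol barrier at ωB97M-V/def2-TZVP//B3LYP-D3(BJ)/def2-SVP in the gas phase, in electronic energy, above the complex of the two partners. How far have the bond changes come at that saddle point? Judged by how far the bond changes have come at the transition state, 22% on average (under 40% early, over 60% late), the transition state is early; the per cent of the stretch says where it lies on the way, which is another measure. I note the profile too. The path runs in one stage.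

Now I go to the other side of the stretch, and I read C3 with C1 and C4 with C6 once more. At 99% of the stretch of the path in which the bonds change, the electronic energy at B3LYP-D3(BJ)/def2-SVP in the gas phase is 42.3 kcal/mol below the complex of the two partners, with C3-C1 at 1.58 Å (bond order 0.92), C4-C6 at 1.54 Å (0.98). From the point at 99% of that stretch the energy has 15.6 kcal/mol yet to fall to the minimum at the product end of the path. The calculation gives a reaction energy of -57.9 kcal/mol at B3LYP-D3(BJ)/def2-SVP in the gas phase, in electronic energy, between the minima at the two ends of the path.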